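`N#C[C:9]1=[C:10](C#N)[C@@:2]2(c3ccc(Br)cc3)[CH:8]=[CH:1][C@@H:11]1[CH2:5][CH2:4]2`

Notes to self, starting at the reacting atoms. In the bicyclic reactant, C2 carries a para-bromophenyl group and C11 carries one hydrogen; C10, next to C2, and C9, next to C11, each carry a cyano group. As drawn: `N#C[C:9]1=[C:10](C#N)[C@@:2]2(c3ccc(Br)cc3)[CH:8]=[CH:1][C@@H:11]1[CH2:5][CH2:4]2>>N#C[c:9]1[c:10](C#N)[c:2](-c2ccc(Br)cc2)[cH:8][cH:1][cH:11]1.[CH2:5]=[CH2:4]`. As drawn, from left to right, this step is a retro-Diels-Alder loss of an alkene from a bicyclooctadiene to an arene.

C2 and C11 are the two carbons shared by all three bridges of the reactant. One bridge is the cyano-bearing pair C10 and C9, one is the pair C8 and C1 with a hydrogen on each, and the third is the methylene pair C5 and C4. Every ring of the bicycle has six members.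

The right-hand side has two molecules. One is ethene, `[CH2:5]=[CH2:4]`, made of C5 and C4 with their hydrogens. The other is a benzene ring, `N#C[c:9]1[cH:11][cH:1][cH:8][c:2](-c2ccc(Br)cc2)[c:10]1C#N`, and its ring atoms run C2, C10, C9, C11, C1, C8. On that ring the two cyano groups stand on adjacent carbons, and the para-bromophenyl group stands on the carbon beside them.

Two bonds are gone: C2-C4 breaks and C11-C5 breaks. No pair of atoms that stands apart in the reactant is bonded on the product side. C5-C4, single in the reactant, rises to a double bond. C2-C10, C2-C8, C9-C11 and C11-C1, each single in the reactant, gain double-bond character in the benzene ring. C10-C9 and C1-C8, drawn double in the reactant, are ring bonds of that benzene on the right.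

Both levels are run on one set of geometries, from B3LYP-D3(BJ)/def2-SVP; by reaction energy is meant the difference between the separate, relaxed molecules of the two sides; the energies are electronic, in the gas phase. From B3LYP-D3(BJ)/def2-SVP to ωB97M-V/def2-TZVP this step's reaction energy goes from -0.7 kcal/mol to 3.3 kcal/mol; the shift is +4.0 kcal/mol; so the reaction energy changes sign with the level. Within the class, over 149 counted steps, shifts run from +2.4 kcal/mol to +5.3 kcal/mol in eight cases of ten, with a median of +3.6 kcal/mol; this step is among those counted and lies inside that span. With a further step of this class in hand, add 3.6 kcal/mol to the value at B3LYP-D3(BJ)/def2-SVP, and the result estimates its reaction energy at ωB97M-V/def2-TZVP, with a margin of 1.7 kcal/mol, as far as that span reaches from the median; the margin is on the shift between the two levels alone, not on how accurate either level is. Applied to this step, the rule turns -0.7 kcal/mol into 2.9 kcal/mol (plus 3.6 kcal/mol), where ωB97M-V/def2-TZVP gives 3.3 kcal/mol, 0.4 kcal/mol away, inside the margin.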